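In `CC[C:2](=[O:6])[CH-:1][N+:3]#[C:4]C(OC)OC>>CC[c:2]1[o:6][c:4](C(OC)OC)[n:3][cH:1]1`, an ethyl group sits on the carbonyl carbon C2 and a dimethoxymethyl group sits on C4. As drawn, from left to right, this step is a ring closure of a C-acyl nitrile ylide to an oxazole. The starting material `CC[C:2](=[O:6])[CH-:1][N+:3]#[C:4]C(OC)OC` is an open chain. C2 carries O6 as its carbonyl oxygen and is also joined to C1, a carbon with one hydrogen and the formal negative charge. C1 is bonded to N3, which holds the formal positive charge and is triple-bonded to C4. The two atoms that must meet are the carbonyl oxygen O6 and C4, at opposite ends of this chain. One new sigma bond is needed, and that is C4-O6, which forms in this step. C2-O6 drops to a single bond, C1-C2 rises to a double bond, and C4-N3 goes from a triple to a double bond. The product `CC[c:2]1[cH:1][n:3][c:4](C(OC)OC)[o:6]1` is neutral and has a new five-membered ring. O6 now bridges C2 and C4. On geometries from B3LYP-D3(BJ)/def2-SVP throughout: electronic energies in the gas phase, with barriers from the reactant at its lowest located minimum. Between B3LYP/def2-SVP and B3LYP-D3(BJ)/def2-SVP this step's barrier moves by -1.0 kcal/mol: from 5.0 kcal/mol to 4.0 kcal/mol. Its class, 53 steps computed alike, has a median of -0.8 kcal/mol for that change, with eight of ten from -1.3 kcal/mol to -0.2 kcal/mol: this step lies inside that span. Take the barrier at B3LYP/def2-SVP of a next step computed alike and add the median of its class; the barrier at B3LYP-D3(BJ)/def2-SVP should lie within 0.6 kcal/mol of that: of the steps counted, eight of ten or more bear that out. With nothing added this step's barrier at B3LYP/def2-SVP lies 1.0 kcal/mol from the one at B3LYP-D3(BJ)/def2-SVP; the class's median brings it to 4.2 kcal/mol, which is 0.2 kcal/mol off: within the allowance. This step does not belong to the 53 steps counted.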